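Look at the groups first, in `COC(=O)[C:8]1=[CH:2]C[CH:9]=[CH:1]1.CC(=O)OC[CH:6]=[O:5]>>COC(=O)[C:8]1=[CH:1][C@H:9]2C[C@@H:2]1[O:5][C@@H:6]2COC(C)=O`. The left-hand molecule is a ring of five carbons with a methylene group between C2 and C9. The ester group sits on C8, an inner carbon of the diene, and C8 is bonded to C2, one end of the diene. C9, the other end, carries hydrogen and no other group. In the partner, C6 carries the acetoxymethyl group and one hydrogen, and is double-bonded to O5.

Two bonds form: C9-C6 and C2-O5. Meanwhile C9-C1 drops to a single bond, C8-C2 drops to a single bond, C6-O5 drops to a single bond, and C1-C8 rises to a double bond. The step drawn here, read from left to right, is a hetero-Diels-Alder reaction of a diene with a heterodienophile.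

The saddle point and the minima on both sides were optimised at B3LYP-D3(BJ)/def2-SVP, and every other level here is a single point on those structures. At the saddle point the reacting atoms form a ring of six atoms, and the shape is exo, with acetoxymethyl as the reference group. Anyone lifting a barrier from a paper has to ask two things. How high is it at each level? How far does each figure lie from the figure at the level of the geometry?

The setting, unless another is named: electronic energy, B3LYP-D3(BJ)/def2-SVP, the gas phase, with a barrier measured from the separated molecules. In that setting the calculation gives a barrier of 15.5 kcal/mol at B3LYP-D3(BJ)/def2-SVP in the gas phase, in electronic energy, above the separated molecules. A single point on the structures yields a barrier of 21.7 kcal/mol at B3LYP/6-31G(d)//B3LYP-D3(BJ)/def2-SVP in the gas phase, in electronic energy, above the separated molecules. Next comes a barrier of 19.1 kcal/mol at B3LYP-D3(BJ)/def2-TZVP//B3LYP-D3(BJ)/def2-SVP in the gas phase, in electronic energy, above the separated molecules. The row continues with a barrier of 16.5 kcal/mol at M06-2X/6-31G(d)//B3LYP-D3(BJ)/def2-SVP in the gas phase, in electronic energy, above the separated molecules. After it stands a barrier of 20.3 kcal/mol at M06-2X/def2-TZVP//B3LYP-D3(BJ)/def2-SVP in the gas phase, in electronic energy, above the separated molecules. The last single point yields a barrier of 12.8 kcal/mol at PBE0-D3(BJ)/def2-SVP//B3LYP-D3(BJ)/def2-SVP in the gas phase, in electronic energy, above the separated molecules.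

What about the two ends of the step? The level of the geometry has a -12.0 kcal/mol reaction energy at B3LYP-D3(BJ)/def2-SVP in the gas phase, in electronic energy, between the separate, relaxed molecules of the two sides. The single points then give a -6.4 kcal/mol reaction energy at B3LYP/6-31G(d)//B3LYP-D3(BJ)/def2-SVP in the gas phase, in electronic energy, between the separate, relaxed molecules of the two sides. Next comes a -5.8 kcal/mol reaction energy at B3LYP-D3(BJ)/def2-TZVP//B3LYP-D3(BJ)/def2-SVP in the gas phase, in electronic energy, between the separate, relaxed molecules of the two sides. The row continues with a -18.4 kcal/mol reaction energy at M06-2X/6-31G(d)//B3LYP-D3(BJ)/def2-SVP in the gas phase, in electronic energy, between the separate, relaxed molecules of the two sides. After it stands a -12.5 kcal/mol reaction energy at M06-2X/def2-TZVP//B3LYP-D3(BJ)/def2-SVP in the gas phase, in electronic energy, between the separate, relaxed molecules of the two sides. The last entry is a -20.2 kcal/mol reaction energy at PBE0-D3(BJ)/def2-SVP//B3LYP-D3(BJ)/def2-SVP in the gas phase, in electronic energy, between the separate, relaxed molecules of the two sides.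

Now to the gaps between the barriers and the barrier at the level of the geometry. Taking the levels in the order above, with B3LYP-D3(BJ)/def2-SVP as the reference, B3LYP/6-31G(d)//B3LYP-D3(BJ)/def2-SVP gives a barrier, counted from the separated molecules, that is 6.2 kcal/mol higher, in electronic energy in the gas phase. Next, with B3LYP-D3(BJ)/def2-SVP as the reference, B3LYP-D3(BJ)/def2-TZVP//B3LYP-D3(BJ)/def2-SVP gives a barrier, counted from the separated molecules, that is 3.6 kcal/mol higher, in electronic energy in the gas phase. Among the remaining levels, with B3LYP-D3(BJ)/def2-SVP as the reference, M06-2X/6-31G(d)//B3LYP-D3(BJ)/def2-SVP moves the barrier, counted from the separated molecules, by no more than 1.0 kcal/mol, in electronic energy in the gas phase: the two values count as about the same. Then, with B3LYP-D3(BJ)/def2-SVP as the reference, M06-2X/def2-TZVP//B3LYP-D3(BJ)/def2-SVP gives a barrier, counted from the separated molecules, that is 4.8 kcal/mol higher, in electronic energy in the gas phase. Last in the row, with B3LYP-D3(BJ)/def2-SVP as the reference, PBE0-D3(BJ)/def2-SVP//B3LYP-D3(BJ)/def2-SVP gives a barrier, counted from the separated molecules, that is 2.7 kcal/mol lower, in electronic energy in the gas phase.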